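`C[N:2]([CH:3]=O)[C:8](=O)[OH:9]`

Four atoms make up the ring in which the bonds change at the saddle point: N2, C3, O9 and C8. In the reactant `C[N:2]([CH:3]=O)[C:8](=O)[OH:9]`, N2 carries a methyl group, the formyl carbon C3 and the carboxyl carbon C8, and C8 in turn carries the hydroxyl oxygen O9. The products are `C[N:2]=[C:8]=O` and `O=[CH:3][OH:9]`. Reading one side against the other gives the list of changes. The hydroxyl group leaves the carboxyl carbon: C8-O9 breaks. The formyl group leaves nitrogen: N2-C3 breaks. The two departing groups join each other: C3-O9 forms. The hydrogen on O9 stays where it is. What remains is the methyl-bearing nitrogen and C8 with its carbonyl oxygen, and N2-C8 rises to a double bond. The whole exchange is written `C[N:2]([CH:3]=O)[C:8](=O)[OH:9]>>C[N:2]=[C:8]=O.O=[CH:3][OH:9]`.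

The saddle point and the minima on both sides of it were optimised at B3LYP-D3(BJ)/def2-SVP; every other level named below is a single point on those geometries. Two questions are open. How high is the climb to this four-membered ring of reacting atoms? And by how much does that number move when the level changes?

As to conventions, what follows is electronic energy at B3LYP-D3(BJ)/def2-SVP in the gas phase wherever nothing else is named, with each barrier counted from the minimum at the reactant end of the path. At the level of the geometries the calculation gives a barrier of 65.1 kcal/mol in electronic energy above the minimum at the reactant end of the path at B3LYP-D3(BJ)/def2-SVP in the gas phase. For the products it gives a reaction energy of 21.7 kcal/mol in electronic energy between the minima at the two ends of the path at B3LYP-D3(BJ)/def2-SVP in the gas phase.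

The nearest relative by name is the same functional with the dispersion term left out. Here the calculation gives a barrier of 64.7 kcal/mol in electronic energy above the minimum at the reactant end of the path at B3LYP/def2-SVP//B3LYP-D3(BJ)/def2-SVP in the gas phase, and beside it a reaction energy of 20.7 kcal/mol in electronic energy between the minima at the two ends of the path at B3LYP/def2-SVP//B3LYP-D3(BJ)/def2-SVP in the gas phase. As for the term itself, at B3LYP-D3(BJ)/def2-SVP, in electronic energy, the D3(BJ) dispersion term moves the barrier, counted from the minimum at the reactant end of the path, by 0.4 kcal/mol, which counts as about the same.

Next come the two functionals paired with the triple-zeta basis set. With one of them the calculation gives a barrier of 67.6 kcal/mol in electronic energy above the minimum at the reactant end of the path at M06-2X/def2-TZVP//B3LYP-D3(BJ)/def2-SVP in the gas phase. Against the level of the geometries, going from B3LYP-D3(BJ)/def2-SVP to M06-2X/def2-TZVP//B3LYP-D3(BJ)/def2-SVP, in electronic energy in the gas phase, raises the barrier, counted from the minimum at the reactant end of the path, by 2.5 kcal/mol. The accompanying value for the products is a reaction energy of 21.8 kcal/mol in electronic energy between the minima at the two ends of the path at M06-2X/def2-TZVP//B3LYP-D3(BJ)/def2-SVP in the gas phase.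

With the other functional the calculation gives a barrier of 65.2 kcal/mol in electronic energy above the minimum at the reactant end of the path at ωB97M-V/def2-TZVP//B3LYP-D3(BJ)/def2-SVP in the gas phase, along with a reaction energy of 22.2 kcal/mol in electronic energy between the minima at the two ends of the path at ωB97M-V/def2-TZVP//B3LYP-D3(BJ)/def2-SVP in the gas phase. For this change of level, going from B3LYP-D3(BJ)/def2-SVP to ωB97M-V/def2-TZVP//B3LYP-D3(BJ)/def2-SVP, in electronic energy in the gas phase, moves the barrier, counted from the minimum at the reactant end of the path, by 0.1 kcal/mol, which counts as about the same.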